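How high is the barrier when a hydride on an iron pincer complex meets a ketone? The partners are an iron dihydride carrying a carbonyl ligand and an aryl ketone that bears a trithiocarbonate group: `CCSC(=S)SC[C:7](c1cccc2c1OCCO2)=[O:2].[FeH2:6]<-1<-2(<-[P:5](C(C)C)(CC[NH:4]1CC[P:8]2(C(C)C)C(C)C)C(C)C)<-[C-]#[O+]>>CCSC(=S)SC[C@H:7](c1cccc2c1OCCO2)[O-:2].[FeH+:6]<-1<-2(<-[NH:4](CC[P:8]2(C(C)C)C(C)C)CC[P:5]1(C(C)C)C(C)C)<-[C-]#[O+]`

The origin of the energies and structures is the neural network potential OrbMol v2. As the drawing has it, C7-H6a forms, and Fe6-H6a breaks. The drawing shows a hydride transfer from iron to a carbonyl carbon, which gives an ion pair.

Now the drawing itself. At the start Fe6 carries carbon monoxide and an amine pincer with two diisopropylphosphino arms. Besides these ligands, H6b and H6a both sit on Fe6, and the amine N4 bears H4. Through N4 and the phosphorus atoms P5 and P8, the pincer forms a pair of five-membered chelate rings with Fe6. In the end drawing, the pincer, the carbon monoxide and H6b all remain on Fe6, and H4 remains on N4.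

On the other partner, C7 carries O2, a benzene ring fused to a six-membered ring with two oxygen atoms, and a methylene that leads to the ethyl trithiocarbonate. C7 ends as a stereocentre, with O2 as its alkoxide oxygen.

The drawing leaves several matters open. How do the partners stand at the outset? At the start the two molecules form a single complex. Which bond lengths are available? No bond lengths are given for the start and the end, as too few were checked.

Where does H6a stand at the top, between the metal and the carbon? C7-H6a is 1.64 Å at the top, and at the top Fe6-H6a is 1.66 Å. What do O2 and H4 do at that point? O2-C7 reads 1.24 Å at the top, and at the top O2···H4 measures 2.01 Å. At the top N4-H4 reads 1.03 Å. At the top Fe6-H6b reads 1.54 Å. At the top Fe6-P8 stands at 2.22 Å, and at the top Fe6-P5 stands at 2.22 Å.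

What holds O2 at the finish, and does H6a part from iron altogether? The step ends at an ion pair, in which O2 is held by H4 on N4. It is not drawn, but at the end H6a is still held by Fe6 as well.

Then come the energies. OrbMol v2 approximates ωB97M-V/def2-TZVPD; a small network trained at that level on similar steps corrected its electronic energies. Which spin state do they belong to? The complex was treated as a singlet throughout. Gas-phase electronic energy is meant, counted from the first minimum. On that scale the step meets a barrier of 6.6 kcal/mol. The barrier counts from a single arrangement and conformer of the partners, and a lower one is not ruled out. The step ends 2.0 kcal/mol above its start. That leaves 4.6 kcal/mol for the reverse step. Zero-point energy is not part of the electronic energies, while a hydrogen moves in this step. The other steps of the cycle were left out.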